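`CC(=O)[N-:8][N+:1](C)=[CH2:2].C[CH:3]=[CH2:7]>>CC(=O)[N:8]1[N:1](C)[CH2:2][C@@H:3](C)[CH2:7]1`

`CC(=O)[N-:8][N+:1](C)=[CH2:2].N#C[CH:3]=[CH2:7]>>CC(=O)[N:8]1[N:1](C)[CH2:2][C@@H:3](C#N)[CH2:7]1`

The pair shown is made of two reactions of a single class: from left to right as drawn, a 1,3-dipolar cycloaddition of an azomethine imine to an alkene each time.

Both members share one azomethine imine on the left-hand side, and in both its partner is an alkene whose double bond is C3-C7, with C7 a methylene end. In the azomethine imine C2 is a methylene end as well, double-bonded to N1; N1 carries a methyl group and a formal positive charge, and N8, bonded to N1, carries an acetyl group and a formal negative charge. The right-hand side of each member is one neutral molecule, a five-membered ring running N8, N1, C2, C3, C7 and back to N8. Two bonds form: C2-C3 and N8-C7. Two double bonds of the left-hand side are gone: C2-N1 drops to a single bond, and C3-C7 drops to a single bond. The formal charges on N1 and N8 are gone too. The one group changed is the substituent on C3: a methyl group in the methyl member, a cyano group in the cyano member. On both sides it is bonded directly to C3, an atom whose bonds change: on the left-hand side an end of the double bond, on the right-hand side a ring atom joined to C2 and C7.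

A reaction energy is, for both members, the difference between the separate, relaxed molecules of the two sides, left-hand side subtracted from right-hand side; what is compared throughout is the electronic reaction energy at B3LYP-D3(BJ)/def2-SVP; which member has the lower, that is the more negative, reaction energy is said only for differences above 1.0 kcal/mol; the four numbers rest on the structures optimised in the gas phase. In the gas phase the methyl member shows a reaction energy of -47.2 kcal/mol, the cyano member one of -45.8 kcal/mol; the methyl member's reaction energy is the lower of the two, by 1.4 kcal/mol. In a conductor-like polarizable continuum model of toluene, -45.8 kcal/mol is computed as the reaction energy of the methyl member, -44.3 kcal/mol as that of the cyano member; the two differ by 1.5 kcal/mol, with the methyl member the lower. The difference, the cyano member's reaction energy less the methyl member's, is itself a reaction energy: that of a formal exchange, the cyano member's reaction run forwards and the methyl member's run backwards. As the medium changes, the methyl member's reaction energy shifts by +1.4 kcal/mol, the cyano member's by +1.5 kcal/mol; the difference was +1.4 kcal/mol and becomes +1.5 kcal/mol: a change of 0.1 kcal/mol. From 146 reactions of this class 113 pairs were formed and counted: 0.5 kcal/mol is the median size of a difference's change, 2.3 kcal/mol that of a reaction energy's shift; in eight pairs out of ten the change is 0.8 kcal/mol or less; a lower member can be named in the gas phase in 82 pairs: in the conductor-like model of toluene the same member is lower in 75, the other in none, and the call is too close in 7; this pair was itself counted. Looking ahead to the next pair of this class, the difference in the conductor-like model of toluene can be put equal to the one in the gas phase, a rule that is off by 0.8 kcal/mol or less eight times out of ten; of the 82 ranked pairs the ranking survives in 75; for a single reaction energy the median shift is 2.3 kcal/mol, two times the difference's 0.5 kcal/mol or more; agreement between the two settings is counted; the accuracy of the continuum model is a separate matter. For this pair the rule is off by 0.1 kcal/mol, a miss within the 0.8 kcal/mol that covers eight pairs in ten; the ranking is the same both times: the methyl member lies lower in the gas phase and in the conductor-like model of toluene.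

How often such an estimate holds was counted on some computed cases of the class; for further cases it may hold less often.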